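Take the bonds that have to be made and broken, and read them off the reaction as drawn: `O=[c:4]1[o:5][c:1](-c2ccc(-c3ncco3)cc2)[n:9][s:6]1>>O=[C:4]=[O:5].c1coc(-c2ccc([C:1]#[N+:9][S-:6])cc2)n1`. As drawn, from left to right, this step is a loss of carbon dioxide from a 1,3,4-oxathiazol-2-one to a nitrile sulfide.

What do you have on the left? One molecule, built around a five-membered ring of two carbons, one oxygen, one nitrogen and one sulfur. Going round that ring, you meet C4, O5, C1, N9 and S6, in that order. What sits on these atoms beyond the ring? C4 carries an exocyclic oxygen, drawn with a double bond, and its two ring neighbours are O5 and S6. C1 stands between O5 and N9, and it carries a benzene ring. At the para position of that benzene ring you find an oxazole, joined through the carbon that lies between its oxygen and its nitrogen. This aryl group takes no part in the bond changes.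

Which bonds go? Two bonds break, C1-O5 and S6-C4, and each of them is a bond of the ring. Which bonds are made? None between atoms that were apart. What is new on the right is the bonding that remains: C4-O5 rises to a double bond, so C4 bears two double-bonded oxygens in carbon dioxide. C1-N9 is a triple bond in the nitrile sulfide, where C1 still bears the aryl group, N9 carries a formal positive charge, and S6, now the end of the chain, carries a formal negative charge.

Barriers from the reactant at its lowest located minimum, in electronic energy, in the gas phase, on geometries optimised at B3LYP-D3(BJ)/def2-SVP. From B3LYP/def2-SVP to B3LYP-D3(BJ)/def2-SVP this step's barrier goes from 33.9 kcal/mol to 33.8 kcal/mol: by -0.1 kcal/mol. For that change the class's median is -0.2 kcal/mol over 170 steps computed alike; eight of ten lie between -0.4 kcal/mol and -0.1 kcal/mol; this step lies at the upper edge of that span. Between B3LYP/def2-SVP and B3LYP-D3(BJ)/def2-SVP the class's median move is small, -0.2 kcal/mol: on a next step of this class computed alike it is the allowance that counts: 0.2 kcal/mol around the barrier at B3LYP/def2-SVP with the median added, as in eight of ten or more of these steps. This step's own sum, 33.7 kcal/mol, misses its barrier at B3LYP-D3(BJ)/def2-SVP by 0.1 kcal/mol: within the allowance; without the median added the miss is 0.1 kcal/mol; this step is itself among the 170 steps counted. On the same geometries the more reliable ωB97M-V/def2-TZVP gives this step a barrier of 41.7 kcal/mol.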